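Note to self, bonds to make and break: in `O=[C:5]1[CH:1]=[C:9](c2c(F)c(F)c(F)c(F)c2F)[CH2:4]1>>O=[C:5]=[CH:1][C:9](c1c(F)c(F)c(F)c(F)c1F)=[CH2:4]`, C5-C4 breaks, and no new bond joins atoms that were apart. C5-C1 rises to a double bond. C9-C4 rises to a double bond. C1-C9 drops to a single bond.

Reading the structures: the reactant is a four-membered ring of C5, C1, C9 and C4. C5 carries the carbonyl oxygen, C9 carries the pentafluorophenyl group, and C4 is a methylene joined to both C5 and C9. In the product, C5 stands between the oxygen and C1, and C4 is a terminal methylene on C9. As drawn, from left to right, this step is an electrocyclic ring opening of a cyclobutenone to a vinylketene.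

The saddle point and the minima on both sides were optimised at B3LYP-D3(BJ)/def2-SVP, and the other two levels are single points on those geometries. What I want from these notes: how high is the barrier to breaking C5-C4? How far does that number differ from level to level? Where do the two ends of the step lie relative to each other at each level?

Convention for these notes: energies are given in electronic energy at B3LYP-D3(BJ)/def2-SVP in the gas phase, unless something else is named, and a barrier is counted from the reactant at its lowest located minimum.

Shifts come first. Keep the density functional and change the basis set: in electronic energy in the gas phase, the change from B3LYP-D3(BJ)/def2-SVP to B3LYP-D3(BJ)/def2-TZVP//B3LYP-D3(BJ)/def2-SVP lowers the barrier, counted from the reactant at its lowest located minimum, by 1.3 kcal/mol. Now change the density functional and the basis set at once: in electronic energy in the gas phase, the change from B3LYP-D3(BJ)/def2-SVP to ωB97X-D/def2-TZVP//B3LYP-D3(BJ)/def2-SVP raises the barrier, counted from the reactant at its lowest located minimum, by 3.7 kcal/mol.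

Now the barriers themselves, in the same order, opening with the level of the geometry. The step faces a barrier in electronic energy above the reactant at its lowest located minimum at B3LYP-D3(BJ)/def2-SVP in the gas phase that comes to 27.4 kcal/mol. The first single point puts it at a barrier in electronic energy above the reactant at its lowest located minimum at B3LYP-D3(BJ)/def2-TZVP//B3LYP-D3(BJ)/def2-SVP in the gas phase that comes to 26.1 kcal/mol. The second single point puts it at a barrier in electronic energy above the reactant at its lowest located minimum at ωB97X-D/def2-TZVP//B3LYP-D3(BJ)/def2-SVP in the gas phase that comes to 31.1 kcal/mol.

Last, the two ends of the step: the closed ring against the open chain. The geometry's own level gives a reaction energy of 0.7 kcal/mol in electronic energy between the reactant and the product, each at its lowest located minimum at B3LYP-D3(BJ)/def2-SVP in the gas phase. Next comes a reaction energy of -1.9 kcal/mol in electronic energy between the reactant and the product, each at its lowest located minimum at B3LYP-D3(BJ)/def2-TZVP//B3LYP-D3(BJ)/def2-SVP in the gas phase. The list closes with a reaction energy of 2.2 kcal/mol in electronic energy between the reactant and the product, each at its lowest located minimum at ωB97X-D/def2-TZVP//B3LYP-D3(BJ)/def2-SVP in the gas phase.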